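Trust nothing but the drawing to begin with. In the reactant, `CC(C)c1c[cH:9][cH:5][cH:3][c:4]1[O:2][CH2:7][CH:11]=[CH2:1]`, O2 joins the ring carbon C4 to C7, the methylene end of an allyl group; C7 is bonded to C11, and C11 carries the terminal methylene C1 through a double bond. C4 has two ring neighbours: C3, which bears one hydrogen, and a ring carbon that bears the isopropyl group. C3 is bonded to C5 and C5 to C9, and each of these ring carbons bears one hydrogen.

The reaction as drawn is `CC(C)c1c[cH:9][cH:5][cH:3][c:4]1[O:2][CH2:7][CH:11]=[CH2:1]>>CC(C)C1=C[CH:9]=[CH:5][C@@H:3]([CH2:1][CH:11]=[CH2:7])[C:4]1=[O:2]`. As drawn, from left to right, this step is a Claisen-type [3,3]-sigmatropic rearrangement of an allyl vinyl or allyl aryl ether, sulfide or amine.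

C3-C1 forms, and O2-C7 breaks. C4-O2 rises to a double bond, C7-C11 rises to a double bond, and C11-C1 drops to a single bond. In the ring, C3-C4 drops to a single bond, C3-C5 drops to a single bond, and C5-C9 rises to a double bond. The product, `[CH2:7]=[CH:11][CH2:1][C@@H:3]1[CH:5]=[CH:9]C=C(C(C)C)[C:4]1=[O:2]`, has C3 carrying a hydrogen and the allyl group through C1, with C7 now the terminal methylene and O2 a carbonyl oxygen on C4. The ring carbon with the isopropyl group keeps that group.

A drawing gives no heights and no timing; those come from the calculation. Unless something else is named, barriers are counted from the minimum at the reactant end of the path and given in electronic energy, in the gas phase, at B3LYP-D3(BJ)/def2-SVP. The bond orders are of Wiberg's kind, in the IAO basis and the charges are IAO charges.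

In the reactant, C3 and C1 share no bond, whereas O2 and C7 do. These are the two bonds to watch. What lengths do they have in the calculation? 1% into the stretch of the path in which the bonds change, the electronic energy at B3LYP-D3(BJ)/def2-SVP in the gas phase stands at 14.5 kcal/mol above the minimum at the reactant end of the path; C3-C1 is 2.73 Å long (bond order 0.02), O2-C7 is 1.51 Å long (0.87).

Where does the transition state lie? 54% of the stretch of the path in which the bonds change lies before the transition state. How high is the climb to it? The calculation finds a 35.6 kcal/mol barrier at B3LYP-D3(BJ)/def2-SVP in the gas phase, in electronic energy, above the minimum at the reactant end of the path. Beside it stands a 42.9 kcal/mol barrier at ωB97M-V/def2-TZVP//B3LYP-D3(BJ)/def2-SVP in the gas phase, in electronic energy, above the minimum at the reactant end of the path. Its shape is a boat: at the saddle point, the six atoms of the ring in which the bonds form and break lie roughly as in the boat form of cyclohexane.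

How far have the two bonds changed at that point? At the transition state the two forming and breaking bonds stand, on average, at 54% of their change in bond order; under 40% counts as early and over 60% as late, so it is central; the per cent of the stretch measures something else, the place on the way. Which of them has come further? O2-C7 is further along than C3-C1 at the transition state. Do they change together or one after the other? Along the path O2-C7 changes before C3-C1. O2-C7 reaches half of its change at 35% of the stretch of the path in which the bonds change, and C3-C1 reaches half of its change at 65% of that stretch. The path has a single stage.

Turn to O2-C7 and C3-C1 once more. How much of O2-C7 remains, and how long is C3-C1, at the close of that stretch? 98% into the stretch of the path in which the bonds change, the electronic energy at B3LYP-D3(BJ)/def2-SVP in the gas phase stands at 21.6 kcal/mol above the minimum at the reactant end of the path; C3-C1 is 1.69 Å long (bond order 0.85), O2-C7 is 2.57 Å long (0.02). Note that the point at 98% of that stretch is not the path's end: its energy stands 11.4 kcal/mol above the minimum at the product end of the path. The calculation gives a reaction energy of 10.2 kcal/mol at B3LYP-D3(BJ)/def2-SVP in the gas phase, in electronic energy, between the minima at the two ends of the path.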